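`C[N:7]=[N+:6]=[N-:3].COC(=O)[C:8](NC(C)=O)=[CH2:9]`

The ring of atoms in which the bonds change has five members at the saddle point, N7, N6, N3, C8 and C9, in the reaction `C[N:7]=[N+:6]=[N-:3].COC(=O)[C:8](NC(C)=O)=[CH2:9]>>COC(=O)[C@@:8]1(NC(C)=O)[N:3]=[N:6][N:7](C)[CH2:9]1`. The step drawn here, read from left to right, is a 1,3-dipolar cycloaddition of an azide to an alkene. The azide is methyl azide, `C[N:7]=[N+:6]=[N-:3]`. Its three nitrogens form an unbranched chain: N7 carries the methyl group, N6 stands in the middle with a formal positive charge, and N3 stands at the open end with a formal negative charge. The alkene is `COC(=O)[C:8](NC(C)=O)=[CH2:9]`, and its double bond joins C8 and C9. C9 is a methylene end with two hydrogens and no other group. C8 bears two groups and no hydrogen: the methyl ester, attached through its carbonyl carbon, and the acetamido group, attached through its nitrogen, which also carries one hydrogen and an acetyl group.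

Two bonds form. N7-C9 is a new bond that joins the methyl-bearing nitrogen of the azide to the methylene end of the alkene. N3-C8 is a new bond that joins the open end of the azide to the substituted carbon of the alkene. No bond breaks as drawn. C9-C8 drops to a single bond, and N7-N6 drops to a single bond. N6-N3 is drawn as a double bond on both sides of the arrow.

The product, `COC(=O)[C@@:8]1(NC(C)=O)[N:3]=[N:6][N:7](C)[CH2:9]1`, holds a five-membered ring with the atom sequence N3, N6, N7, C9, C8. Three of its ring atoms are nitrogens and two are carbons. N7 keeps its methyl group and has three neighbours: the methyl carbon, N6 and C9. C9 is a ring methylene between N7 and C8. C8 has four neighbours that are not hydrogen: N3, C9, the ester carbon and the acetamido nitrogen. It is a stereocentre, drawn in one configuration. The formal charges on N6 and N3 are absent from the product as drawn.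

How far a bond has come means the share that it has made of its change in Wiberg bond order between the path's two ends; energies are electronic, at B3LYP-D3(BJ)/def2-SVP, in the gas phase, counted from the complex of the two partners. 17.5 kcal/mol up to the saddle point, -15.5 kcal/mol from end to end of the path. At the saddle point N7-C9 measures 1.98 Å (bond order 0.43) and N3-C8 measures 2.34 Å (bond order 0.25). There the two forming bonds have come 35% of their way on the mean; in its class, 434 steps computed alike, the median is 35% and eight of ten lie between 26% and 39%: this step lies inside that span. Cut in two at their median reaction energy, -21.0 kcal/mol, these steps part so: the more downhill half has its saddle points at a median of 34%, the other half at 37%: in this class the bonds have come less far at the saddle points of the more downhill steps; this step is of the less downhill half. Taken class by class, 87 classes computed alike: the classes' saddle points lie at a median of 27% in the third with the most downhill median reaction energies (-107.9 kcal/mol to -31.5 kcal/mol), 39% in the middle third, 51% in the third at the uphill end (-9.5 kcal/mol to +39.7 kcal/mol); this step's class, at -21.0 kcal/mol, belongs to the middle third; for related steps textbooks know this direction, the more downhill the earlier the saddle point, as the Hammond postulate. Eight of ten or more of the steps of this step's class keep within 9 points of its median; allow for as much on a next step of the class; less far the more downhill that next step is.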